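Two bonds to track in `C[BH-:6](C)[N+:8](c1cccc(Cl)c1)=[CH2:2]>>C[B:6](C)[N:8](c1cccc(Cl)c1)[CH3:2]`: H6-C2 forms and B6-H6 breaks. H6 moves from B6 across to C2, and N8 stands between those two atoms. As drawn, C2-N8 drops to a single bond. C2 starts as a methylene end and finishes as a methyl group on N8. B6 keeps its two methyl groups and ends with three bonds. The formal plus on N8 and the formal minus on B6 are both gone in the product `CB(C)N(C)c1cccc(Cl)c1`.

The second reaction is the same step with one group swapped: `C[BH-:6](C)[N+:8](Cc1ccccc1)=[CH2:2]>>C[B:6](C)[N:8](Cc1ccccc1)[CH3:2]`. The swap is the group on N8. In the 3-chlorophenyl member the ring is bonded straight to N8 and carries chlorine at the meta position. In the benzyl member a methylene stands between N8 and a ring with no chlorine. N8 is on neither of the two bonds that form or break, but it is bonded directly to both B6 and C2, the atoms that give up and receive H6. The changed group is next to the reacting atoms.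

Open questions. What does the swap do to the barrier? How far have H6-C2 and B6-H6 come at the transition state in each member? What charge sits on B6 there? Where does each step end?

Barrier now. What follows is electronic energy at ωB97M-V/def2-TZVP on geometries from B3LYP-D3(BJ)/def2-SVP in the gas phase, with each barrier counted from the reactant at its lowest located minimum, wherever nothing else is named. Between the two members, going from the 3-chlorophenyl member to the benzyl member raises the barrier in electronic energy above the reactant at its lowest located minimum at ωB97M-V/def2-TZVP//B3LYP-D3(BJ)/def2-SVP in the gas phase by 3.0 kcal/mol, from 24.9 kcal/mol to 27.9 kcal/mol.

Next, the two transition states side by side. The charges are IAO charges and the bond orders are of Wiberg's kind, in the IAO basis, at B3LYP-D3(BJ)/def2-SVP. On position along the path, the transition state is early in both members.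

Start with H6-C2, the bond arriving at a neighbour of N8, then B6-H6, the bond leaving the other neighbour. How far has each come, and what charge do H6 and C2 carry? The two members are about the same in the share of its change in bond order that H6-C2 has made, the share of its change in bond order that B6-H6 has made, the charge on H6 and the charge on C2, all at the transition state.

That leaves B6, the atom with the formal minus in the reactant, bonded directly to N8. What charge does it have at the transition state in each member? In the calculation, the charge on B6 at the transition state of the benzyl member, 0.07 e, is more negative than that at the transition state of the 3-chlorophenyl member, 0.10 e.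

Then the end of the step, `CB(C)N(C)c1cccc(Cl)c1` for one member and `CB(C)N(C)Cc1ccccc1` for the other. The reaction energy in electronic energy between the reactant and the product, each at its lowest located minimum at ωB97M-V/def2-TZVP//B3LYP-D3(BJ)/def2-SVP in the gas phase for the 3-chlorophenyl member, -38.5 kcal/mol, is lower than that for the benzyl member, -36.0 kcal/mol.

One last pair of barriers to set beside the earlier two, from the method that produced the geometries. The barrier in electronic energy above the reactant at its lowest located minimum at B3LYP-D3(BJ)/def2-SVP in the gas phase for the 3-chlorophenyl member, 24.6 kcal/mol, is lower than that for the benzyl member, 28.5 kcal/mol.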